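`[H]/[N:8]=[N:2]/N=C.C=[CH:9][NH2:7]`

Two bonds have to be made in this step, H9-N2 and H7-N8, and two have to be broken, C9-H9 and N7-H7. The two molecules that meet are `[H]/[N:8]=[N:2]/N=C`, which carries the double bond between N2 and N8, and `C=[CH:9][NH2:7]`, in which C9 bears H9 and N7 bears H7. Each of the two nitrogens N2 and N8 takes up one hydrogen from the second molecule. N2-N8 drops to a single bond, and N7-C9 rises to a double bond. The terminal carbon-carbon double bond stays as drawn, as does the carbon-nitrogen double bond at the far end of the first molecule. The products are `C=NNN` and `C=[C:9]=[NH:7]`, and in the latter C9 carries two double bonds.

At the saddle point the reacting atoms form a ring of six atoms: C9, H9, N2, N8, H7 and N7. That saddle point and the minima on both sides were optimised at B3LYP-D3(BJ)/def2-SVP, and the other two levels are single points on those structures. How high does the saddle point stand, and how far does its barrier differ from level to level? What does the whole change come to at each level?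

For the discussion that opens here, unless something else is named, an energy here is an electronic energy at B3LYP-D3(BJ)/def2-SVP in the gas phase, and a barrier is counted from the separated molecules. Start with the shifts, and with M06-2X/def2-TZVP: in electronic energy in the gas phase, the change from B3LYP-D3(BJ)/def2-SVP to M06-2X/def2-TZVP//B3LYP-D3(BJ)/def2-SVP raises the barrier, counted from the separated molecules, by 9.6 kcal/mol. Then comes ωB97M-V/def2-TZVP: in electronic energy in the gas phase, the change from B3LYP-D3(BJ)/def2-SVP to ωB97M-V/def2-TZVP//B3LYP-D3(BJ)/def2-SVP raises the barrier, counted from the separated molecules, by 11.8 kcal/mol.

What are the barriers themselves? For this saddle point, the barrier in electronic energy above the separated molecules in the gas phase, always with the saddle point and the minima on both sides as optimised at B3LYP-D3(BJ)/def2-SVP, comes to 41.3 kcal/mol at B3LYP-D3(BJ)/def2-SVP, 50.9 kcal/mol at M06-2X/def2-TZVP and 53.2 kcal/mol at ωB97M-V/def2-TZVP.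

There remains the change from the molecules on the left of the equation to those on the right. For it the calculation gives a 7.2 kcal/mol reaction energy in electronic energy between the separate, relaxed molecules of the two sides at B3LYP-D3(BJ)/def2-SVP in the gas phase. Next in the same order of levels comes a 6.4 kcal/mol reaction energy in electronic energy between the separate, relaxed molecules of the two sides at M06-2X/def2-TZVP//B3LYP-D3(BJ)/def2-SVP in the gas phase. The series closes with an 8.0 kcal/mol reaction energy in electronic energy between the separate, relaxed molecules of the two sides at ωB97M-V/def2-TZVP//B3LYP-D3(BJ)/def2-SVP in the gas phase.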